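What barrier does this ring have to cross to lose sulfur dioxide, and what do I allow for on a next step of the same class?

Two bonds have to break in `CCC[C:2]1=[CH:1][CH2:4][S:7](=O)(=O)[CH2:6][CH:9]=[CH:8]1>>CCC/[C:2]([CH:1]=[CH2:4])=[CH:8]/[CH:9]=[CH2:6].O=[S:7]=O`: C4-S7 and C6-S7. As drawn, from left to right, this step is a cheletropic loss of sulfur dioxide from a 2,7-dihydrothiepine 1,1-dioxide to a hexa-1,3,5-triene whose middle double bond is cis along the chain. Let us read the reactant from its labels. Its seven-membered ring runs from C2 through C1, C4, S7, C6, C9 and C8 and closes back on C2. S7 carries two oxygens and stands between C4 and C6, two methylene carbons. The ring holds two carbon-carbon double bonds, C1-C2 and C8-C9, and the single bond C2-C8 joins them. C2 bears the propyl chain, while C1, C8 and C9 carry one hydrogen each. S7 departs with its two oxygens as sulfur dioxide. Among the carbons, C4-C1 rises to a double bond. C2-C8 rises to a double bond, and C9-C6 rises to a double bond. C1-C2 drops to a single bond, and C8-C9 drops to a single bond. C4 and C6 now stand as the two terminal methylene ends of the open chain, each bound to one carbon.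

Both barriers are electronic energies in the gas phase, counted from the reactant at its lowest located minimum, on geometries from B3LYP-D3(BJ)/def2-SVP. This step's barrier is 21.3 kcal/mol at B3LYP-D3(BJ)/def2-SVP and 26.3 kcal/mol at B3LYP-D3(BJ)/def2-TZVP: it moves by +5.0 kcal/mol. That move has a median of +4.9 kcal/mol in its class (109 steps computed alike) and runs from +4.3 kcal/mol to +5.3 kcal/mol in eight of ten: this step lies inside that span. Add the class's median to a barrier at B3LYP-D3(BJ)/def2-SVP: in eight of ten or more of these steps the sum lay within 0.6 kcal/mol of the barrier at B3LYP-D3(BJ)/def2-TZVP; on a next step of the class allow for as much. This step's own barriers, 21.3 kcal/mol at B3LYP-D3(BJ)/def2-SVP and 26.3 kcal/mol at B3LYP-D3(BJ)/def2-TZVP, differ by 5.0 kcal/mol; once the median is added the distance is 0.1 kcal/mol (the sum: 26.2 kcal/mol): within the allowance. This step is itself among the 109 steps counted. B3LYP-D3(BJ)/def2-TZVP puts this step's barrier too low: on the same geometries ωB97M-V/def2-TZVP gives 38.4 kcal/mol.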